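`C[C:9](=[CH2:3])[C-:7](c1cccc(Cl)c1)[N+:8](C)=[CH2:4]>>C[C:9]1=[C:7](c2cccc(Cl)c2)[N:8](C)[CH2:4][CH2:3]1`

`CCC[C-:7]([C:9](C)=[CH2:3])[N+:8](C)=[CH2:4]>>CCC[C:7]1=[C:9](C)[CH2:3][CH2:4][N:8]1C`

As drawn, from left to right, either reaction is a 1,5-electrocyclisation of a C-vinyl azomethine ylide.

The 3-chlorophenyl member and the propyl member share one reacting chain of five atoms: C3, C9, C7, N8 and C4. In both reactants, C3 is a methylene end joined by a double bond to C9, and C9 carries a methyl group and is bonded to C7. C7 bears the formal negative charge and is bonded to N8. N8 bears the formal positive charge and a methyl group, and a double bond joins it to the methylene carbon C4. In both reactions the chain ends join: C3-C4 forms as the one new bond, and no bond is drawn as broken. C7-C9 rises to a double bond, N8-C4 drops to a single bond, and C9-C3 drops to a single bond. The one group that is changed sits on C7: a ring with chlorine at the meta position in the 3-chlorophenyl member, an unbranched chain bonded through its end carbon in the propyl member. C7 stands one atom away from each end of the new bond, with C9 between it and C3 and N8 between it and C4. Each product is a neutral five-membered ring of one nitrogen and four carbon atoms, with a methyl group on the nitrogen. Its ring double bond joins a carbon bearing a methyl group to the carbon that bears the varied group and is bonded to the nitrogen.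

For either member a barrier is the height above the reactant at its lowest located minimum; both kinds of energy rest on the geometries computed at B3LYP-D3(BJ)/def2-SVP, and the harmonic frequencies are computed there too; gaps of 1.0 kcal/mol or less are left uncalled; all barriers here come from one level, B3LYP-D3(BJ)/def2-SVP, in the gas phase; a zero-point-corrected energy holds the electronic energy and the zero-point energy of the harmonic vibrations.

The 3-chlorophenyl member comes to a barrier of 11.1 kcal/mol in electronic energy, the propyl member to one of 8.8 kcal/mol; the propyl member's is the lower by 2.3 kcal/mol.

In the zero-point-corrected energy the calculation gives 11.1 kcal/mol for the 3-chlorophenyl member and 8.6 kcal/mol for the propyl member, a gap of 2.5 kcal/mol with the propyl member as the lower.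

The barriers move by 0.0 kcal/mol for the 3-chlorophenyl member and by -0.2 kcal/mol for the propyl member between electronic energy and the zero-point-corrected energy; the gap, the propyl member's barrier less the 3-chlorophenyl member's, goes from -2.3 kcal/mol to -2.5 kcal/mol: a move of 0.2 kcal/mol.

Among 141 counted pairs that 99 reactions of the class form, 0.2 kcal/mol is the median size of a barrier's move and 0.1 kcal/mol that of a gap's; eight of ten gaps move by 0.3 kcal/mol or less; where the gap is called in electronic energy, in 72 pairs, the order holds in the zero-point-corrected energy in 71, turns in none and is too close to call in 1; this pair is one of those counted.

As for a further pair of this class, the gap in electronic energy carries over to the zero-point-corrected energy as it is, within 0.3 kcal/mol in eight cases of ten; a barrier by itself moves by 0.2 kcal/mol in the median, at least twice as far as a gap (0.1 kcal/mol); these numbers are on the change of the kind of energy alone, not on how true the harmonic treatment is.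

Here the gap moves by 0.2 kcal/mol, which is within the allowance of 0.3 kcal/mol; the propyl member has the lower barrier in electronic energy and in the zero-point-corrected energy alike: the order holds.

How often such an estimate holds was counted on some computed cases of the class; for further cases it may hold less often.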